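How high is the barrier in `C[S:6][O:2][C@H:3](c1ccco1)[C:4]#[CH:1]>>C[S@@:6]([CH:1]=[C:4]=[CH:3]c1ccco1)=[O:2]`, and what does its transition state look like?

The forecaster's first thought was that the product would gain the strong sulfur-oxygen bond of a sulfoxide, so the step should run strongly downhill. The step drawn here, read from left to right, is a [2,3]-sigmatropic rearrangement of a propargylic sulfenate to an allenyl sulfoxide.

Let us read the drawing slowly, atom by atom. On the left, S6 carries a methyl group and is bonded to O2, and O2 is bonded to C3. C3 also carries the furyl ring and is bonded to C4, and C4 is triple-bonded to the terminal carbon C1. On the right, S6 is bonded to C1 and doubly bonded to O2, while C1, C4 and C3 make up an allene. So C1-S6 forms and C3-O2 breaks, and the reacting atoms S6, O2, C3, C4 and C1 form a ring of five atoms at the transition state.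

Now follow the forecaster's reasoning from there. The forecaster concluded that the transition state would be early, with C3-O2 only moderately stretched and C1-S6 still long. The furyl ring on C3 was thought to stabilize positive charge building up as C3-O2 loosened. The forecaster assumed that the ring oxygen would donate into that developing cation. The methyl group should leave the sulfur lone pair free to attack C1, and the terminal carbon C1 should let the sulfur approach easily. It reasoned that these effects would keep the barrier down. It judged that the new contact would still be well short of a full bond.

Now we can turn to the calculation and to the saddle point itself. The optimised structure has a single imaginary frequency of 220i cm-1, and the path runs in one stage. Take the two distances one at a time, beginning with the bond that breaks. The path opens with C3-O2 measuring 1.44 Å at the reactant end of the path and reaches C3-O2 measuring 1.94 Å at the transition state. The forecast of 1.95 Å for C3-O2 was 0.01 Å too long, which counts as a hit.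

Next comes the new bond. The path ends with C1-S6 measuring 1.86 Å at the product end of the path, while the saddle point holds C1-S6 measuring 2.62 Å at the transition state. On this distance, the forecast of 2.40 Å for C1-S6 was 0.22 Å too short.

With the geometry in hand, you can ask about the energy. The setting, unless another is named: electronic energy, ωB97M-V/def2-TZVP//B3LYP-D3(BJ)/def2-SVP, the gas phase, with a barrier measured from the minimum at the reactant end of the path. Over the whole step the calculation arrives at a reaction energy that comes to -7.8 kcal/mol in electronic energy between the minima at the two ends of the path at ωB97M-V/def2-TZVP//B3LYP-D3(BJ)/def2-SVP in the gas phase. The saddle point stands at a barrier of 20.2 kcal/mol in electronic energy above the minimum at the reactant end of the path at ωB97M-V/def2-TZVP//B3LYP-D3(BJ)/def2-SVP in the gas phase. The blind forecast of 14.0 kcal/mol for the barrier in electronic energy above the minimum at the reactant end of the path at ωB97M-V/def2-TZVP//B3LYP-D3(BJ)/def2-SVP in the gas phase was 6.2 kcal/mol too low.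

Your last question needs two further kinds of number. Bond orders are Wiberg bond orders in the IAO basis and charges are IAO charges, at B3LYP-D3(BJ)/def2-SVP. The forming contact has a C1-S6 bond order of 0.22 at the transition state, and the breaking one has a C3-O2 bond order of 0.43. Around the rest of the ring the saddle point shows a C4-C3 bond order of 1.28, a C1-C4 bond order of 2.56 and an O2-S6 bond order of 1.13. The oxygen goes from -0.50 e on O2 at the reactant end of the path to -0.64 e on O2 at the transition state. The sulfur goes from 0.34 e on S6 at the reactant end of the path to 0.59 e on S6 at the transition state.

Now put the progress of each bond into words. Here C1-S6 stands at 28% of its change in bond order, and C3-O2 stands at 53% of its change in bond order. The two forming and breaking bonds have made 40% of their change in bond order on average, with a synchronicity of 0.68 at the transition state. At the transition state, C3-O2 is further along than C1-S6, and along the path C3-O2 changes before C1-S6. The blind forecast that the transition state would be early does not hold: the transition state is central.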